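`[H]/[N:7]=[C:1](\C)[CH:8]1O[C:3]1(C)C.[H][H]`

Look at the two structures with me, with no number at hand. The forecaster pictured the hydrogen molecule lying across the imine nitrogen and the dimethyl-bearing carbon of the three-membered ring. It reasoned that a transfer of this kind should be demanding, since the bond between the two hydrogens was thought to be strong and hard to polarise. The forecaster argued that this bond would have to stretch before new bonding could pay anything back. Two things should ease the cost, it thought. The forecaster reasoned that opening the small ring would release energy, and that the oxygen and the two methyl groups would steady whatever positive character might develop at C3. It reasoned further that nitrogen should accept a proton-like hydrogen readily. Even so, the forecaster expected the barrier to stay high. Where along the way would the saddle point lie? The forecaster assumed a reaction that gives off much energy, and it concluded that the transition state should sit midway. It expected C3-C8 to be clearly stretched there, and it expected N7-Ha to be still longer than a finished bond.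

Now to what the drawn structures require. The names come from this: partner A is `[H][H]`, which bears Hb and Ha, and partner B is `[H]/[N:7]=[C:1](\C)[CH:8]1O[C:3]1(C)C`, which bears C1, C3, N7 and C8. In the labelled form the ring compound is `[H]/[N:7]=[C:1](\C)[CH:8]1O[C:3]1(C)C`, and the product is `C/[C:1]([NH2:7])=[CH:8]\O[CH:3](C)C`. C3-Hb forms and N7-Ha forms. Hb-Ha breaks and C3-C8 breaks. The oxygen stays bonded to both C3 and C8, so the three-membered ring opens into an ether link. At the saddle point the reacting atoms Ha, N7, C1, C8, C3 and Hb form a ring of six atoms, and the path runs in one stage.

What does that ring look like? Start at the nitrogen end. The optimised saddle point has N7-Ha measuring 1.20 Å at the transition state, against N7-Ha measuring 1.02 Å at the product end of the path. The blind forecast of 1.35 Å for N7-Ha at the transition state was 0.15 Å too long, which counts as a hit. Move on to the carbon-carbon bond of the small ring. It starts with C3-C8 measuring 1.48 Å at the reactant end of the path, and the calculation finds C3-C8 measuring 1.75 Å at the transition state. On this length, the forecast of 2.05 Å for C3-C8 was 0.30 Å too long. The remaining two bonds complete the picture: you find C3-Hb measuring 1.61 Å and Hb-Ha measuring 1.12 Å.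

How far has each bond come? For that you need a yardstick: charges are IAO charges and bond orders are Wiberg bond orders in the IAO basis, at B3LYP-D3(BJ)/def2-SVP. By that yardstick N7-Ha stands at 63% of its change in bond order at the transition state, and Hb-Ha stands at 66% of its change in bond order. At the carbon end, C3-C8 stands at 45% of its change in bond order, while C3-Hb stands at 41% of its change in bond order. The two ends of the hydrogen molecule can be set side by side, because the bond order of N7-Ha at the transition state, 0.59, is larger than that of C3-Hb, 0.38. For the four bonds as a group, on average the four forming and breaking bonds stand at 54% of their change in bond order at the transition state. As to the position of the saddle point, the blind forecast that the transition state would be central holds: this is a central transition state.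

What about the height? A word on bookkeeping comes before any energy: barriers are counted from the complex of the two partners; unless something else is named they are given in electronic energy, in the gas phase, at ωB97M-V/def2-TZVP//B3LYP-D3(BJ)/def2-SVP. You can split the climb from the separated molecules into its parts: the 28.0 kcal/mol of electronic energy to distort partner A, the 41.4 kcal/mol of electronic energy to distort partner B and the electronic interaction energy of -12.2 kcal/mol between them add up to the barrier of 57.2 kcal/mol in electronic energy above the separated molecules at B3LYP-D3(BJ)/def2-SVP in the gas phase. Across the whole step the computed path has a reaction energy in electronic energy between the minima at the two ends of the path at ωB97M-V/def2-TZVP//B3LYP-D3(BJ)/def2-SVP in the gas phase that comes to -28.5 kcal/mol. How high is the climb from the complex, then? The step has a 66.6 kcal/mol barrier in electronic energy above the complex of the two partners at ωB97M-V/def2-TZVP//B3LYP-D3(BJ)/def2-SVP in the gas phase. The blind forecast of 45.0 kcal/mol for the barrier in electronic energy above the complex of the two partners at ωB97M-V/def2-TZVP//B3LYP-D3(BJ)/def2-SVP in the gas phase was 21.6 kcal/mol too low.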